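`O=C(C(F)(F)F)[C:8]1=[CH:3][CH2:1][CH2:4]1>>O=C(C(F)(F)F)[C:8]([CH:3]=[CH2:1])=[CH2:4]`

`Clc1ccc([C:8]2=[CH:3][CH2:1][CH2:4]2)cc1>>Clc1ccc([C:8]([CH:3]=[CH2:1])=[CH2:4])cc1`

As drawn, from left to right, either reaction is an electrocyclic ring opening of a cyclobutene.

One group separates the two structures: the trifluoroacetyl member carries a trifluoroacetyl group on C8, and the 4-chlorophenyl member carries a 4-chlorophenyl group on the same atom. The rest of both reactants is a cyclobutene ring of four carbon atoms. The ring runs from C8 through C3, C1 and C4 back to C8; a double bond joins C8 and C3, C3 bears one hydrogen, and C1 and C4 are methylene carbons. In the trifluoroacetyl member, C8 is bonded to a ketone carbonyl carbon that also bears a trifluoromethyl group; in the 4-chlorophenyl member, C8 is bonded to a benzene ring with chlorine at the para position. In both reactions the ring opens at C1-C4, the bond that breaks, and no bond forms between atoms that were apart. C1-C3 rises to a double bond, C8-C4 rises to a double bond, and C3-C8 drops to a single bond. The changed group stands on C8, which keeps all its neighbours: C8 is no end of the breaking bond, but it is bonded directly to C4, which is one. Each product is an open-chain conjugated diene with the carbon chain C1, C3, C8, C4, methylene ends at C1 and C4, and the group on the inner carbon C8.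

Every barrier below is computed at B3LYP-D3(BJ)/def2-SVP in the gas phase; for either member a barrier is the height above the reactant at its lowest located minimum; the geometries come from B3LYP-D3(BJ)/def2-SVP for both kinds of energy, the harmonic frequencies from the same level; no lower barrier is named where the two lie within 1.0 kcal/mol; the zero-point-corrected energy is the electronic energy plus the zero-point energy of the harmonic vibrations.

For the trifluoroacetyl member the barrier in electronic energy is 34.1 kcal/mol, for the 4-chlorophenyl member it is 35.5 kcal/mol: the trifluoroacetyl member has the lower one, by 1.4 kcal/mol.

In the zero-point-corrected energy the calculation gives 32.4 kcal/mol for the trifluoroacetyl member and 33.7 kcal/mol for the 4-chlorophenyl member; the trifluoroacetyl member's is the lower by 1.3 kcal/mol.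

The barriers move by -1.7 kcal/mol for the trifluoroacetyl member and by -1.8 kcal/mol for the 4-chlorophenyl member between electronic energy and the zero-point-corrected energy; the gap between the two, counted as the 4-chlorophenyl member's barrier less the trifluoroacetyl member's, changes from +1.4 kcal/mol to +1.3 kcal/mol, by 0.1 kcal/mol.

Over 177 counted pairs, made of 120 reactions of this class, the same change of the kind of energy moves a barrier by 1.8 kcal/mol in the median and a pair's gap by 0.1 kcal/mol, sizes without sign; eight of ten gaps move by 0.3 kcal/mol or less; of the 110 pairs whose gap is called in electronic energy, the order is kept in the zero-point-corrected energy by 109, turned round by none and too close to call for 1; this pair is one of those counted.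

If a further pair of this class is in question, what the gap is in electronic energy serves as the estimate in the zero-point-corrected energy, and 0.3 kcal/mol is what eight of ten keep within; against a gap's 0.1 kcal/mol, a barrier's own median move is 1.8 kcal/mol: twice as much or more; these numbers are on the change of the kind of energy alone, not on how true the harmonic treatment is.

For this pair the gap's move is 0.1 kcal/mol: within the 0.3 kcal/mol of eight in ten; and the order stands: the lower barrier is the trifluoroacetyl member's in electronic energy and in the zero-point-corrected energy.

How often such an estimate holds was counted on some computed cases of the class; for further cases it may hold less often.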